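Start with what the drawing shows: `C1CC1[C:1]#[N+:9][O-:3].CCOC(=O)[C:6]#[CH:5]>>CCOC(=O)[c:6]1[c:1](C2CC2)[n:9][o:3][cH:5]1`. In `C1CC1[C:1]#[N+:9][O-:3]` a cyclopropyl ring sits on C1, and C1 is bonded to N9, which carries O3. In `CCOC(=O)[C:6]#[CH:5]` the ester group sits on C6, and C5 at the other end of the triple bond carries a hydrogen.

As drawn, from left to right, this step is a 1,3-dipolar cycloaddition of a nitrile oxide to an alkyne. Two bonds form, C1-C6 and O3-C5, so the carbon with the cyclopropyl ring becomes bonded to the carbon with the ester group. At the transition state the reacting atoms form a ring of five atoms.

What should one look for before any calculation? The forecaster reasoned that this addition to an activated alkyne would go easily in the gas phase. The forecaster argued, mistakenly, that C1 attacking the ester-bearing C6 would be an electronic mismatch, when this orientation in fact pairs the nucleophilic O3 with the electrophilic C5. The forecaster thought that the cyclopropyl group would add only a mild penalty. On that reasoning, this path should sit somewhat above the opposite orientation. For the energy released, the forecaster reasoned that two pi bonds would become two sigma bonds. The forecaster expected the new aromatic ring to add to that release.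

Now the terms of the count have to be fixed. Unless something else is named, barriers are counted from the separated molecules and given in electronic energy, in the gas phase, at ωB97M-V/def2-TZVP//B3LYP-D3(BJ)/def2-SVP.

How high is the saddle point on that count? The calculation finds an 8.8 kcal/mol barrier in electronic energy above the separated molecules at ωB97M-V/def2-TZVP//B3LYP-D3(BJ)/def2-SVP in the gas phase. The blind forecast of 15.0 kcal/mol for the barrier in electronic energy above the separated molecules at ωB97M-V/def2-TZVP//B3LYP-D3(BJ)/def2-SVP in the gas phase was 6.2 kcal/mol too high.

Is that the only figure a careful reader needs? Zero-point energy is the vibrational energy that a molecule keeps even at its lowest level. With that term counted, the step has a 9.5 kcal/mol barrier in electronic energy with zero-point energy above the separated molecules at ωB97M-V/def2-TZVP//B3LYP-D3(BJ)/def2-SVP in the gas phase. At B3LYP-D3(BJ)/def2-SVP in the gas phase, electronic energy with zero-point energy in place of electronic energy moves the barrier, counted from the separated molecules, by 0.7 kcal/mol: the two values count as about the same.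

What of enthalpy? Here the step shows a 9.2 kcal/mol barrier in enthalpy above the separated molecules at ωB97M-V/def2-TZVP//B3LYP-D3(BJ)/def2-SVP in the gas phase. At B3LYP-D3(BJ)/def2-SVP in the gas phase, enthalpy in place of electronic energy moves the barrier, counted from the separated molecules, by 0.4 kcal/mol: the two values count as about the same.

The next question is free energy. At B3LYP-D3(BJ)/def2-SVP in the gas phase, free energy (harmonic, 1 atm) in place of electronic energy raises the barrier, counted from the separated molecules, by 13.3 kcal/mol. Quoted directly, the step has a 22.1 kcal/mol barrier in free energy (harmonic, 1 atm) above the separated molecules at ωB97M-V/def2-TZVP//B3LYP-D3(BJ)/def2-SVP in the gas phase.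

Does the handling of the low modes matter? Treated after Grimme, they give a 23.0 kcal/mol barrier in free energy (low modes after Grimme, 1 atm) above the separated molecules at ωB97M-V/def2-TZVP//B3LYP-D3(BJ)/def2-SVP in the gas phase.

And the standard state? Changing it gives a 20.2 kcal/mol barrier in free energy (harmonic, 1 M) above the separated molecules at ωB97M-V/def2-TZVP//B3LYP-D3(BJ)/def2-SVP in the gas phase. The same change with the low modes after Grimme gives a 21.1 kcal/mol barrier in free energy (low modes after Grimme, 1 M) above the separated molecules at ωB97M-V/def2-TZVP//B3LYP-D3(BJ)/def2-SVP in the gas phase.

Where does the step lead? The path ends with a -84.7 kcal/mol reaction energy in electronic energy between the minima at the two ends of the path at ωB97M-V/def2-TZVP//B3LYP-D3(BJ)/def2-SVP in the gas phase. Its companion is a -80.3 kcal/mol reaction energy in electronic energy between the minima at the two ends of the path at B3LYP-D3(BJ)/def2-SVP in the gas phase. The remaining figure is a -91.5 kcal/mol reaction energy in electronic energy between the separate, relaxed molecules of the two sides at ωB97M-V/def2-TZVP//B3LYP-D3(BJ)/def2-SVP in the gas phase. The blind forecast of -66.0 kcal/mol for the reaction energy in electronic energy between the separate, relaxed molecules of the two sides at ωB97M-V/def2-TZVP//B3LYP-D3(BJ)/def2-SVP in the gas phase was 25.5 kcal/mol too high.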